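`C=[C:6](N)[CH:3](C)[C:7](=O)[O:1]C`

I start where the forecaster started: it pictured the methoxy oxygen O1 moving from the ester carbon C7 to the enamine carbon C6 while the backbone lets go. Let me check that against the drawing. The reactant is `C=[C:6](N)[CH:3](C)[C:7](=O)[O:1]C`. C6 carries the amino group and a terminal methylene. C3 carries a methyl group and sits between C6 and C7. C7 is the ester carbon, with O1 as its methoxy oxygen. The products are `C[CH:3]=[C:7]=O` and `C=[C:6](N)[O:1]C`. I commit to the bond list. C6-O1 forms. C3-C6 breaks. C7-O1 breaks. The reacting atoms C3, C6, O1 and C7 close a ring of four.

Now the forecaster's reasoning toward its guesses. The forecaster reasoned that the amino group would make C6 a natural landing site for the incoming oxygen. It reasoned that the nitrogen lone pair would stabilise C6 as the oxygen arrives. The forecaster thought the carbonyl on C7 would ease the departure of the methoxy group. It expected the methyl group on C3 to help the developing ketene carbon. Against that, the forecaster argued that a four-centre array could not reach good orbital overlap. It therefore expected a real climb, yet one eased by these groups. For the geometry, the forecaster expected C3-C6 to be stretched and C6-O1 to be on its way to a bond. The saddle point should, in the forecaster's view, lie centrally along the path.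

I move on to the calculation, geometry before energy. I take the new bond. The optimised saddle point has C6-O1 measuring 1.93 Å at the transition state, and the forecast of 1.95 Å for C6-O1 came out 0.02 Å too long, which counts as a hit. Next the backbone bond. It starts as C3-C6 measuring 1.53 Å at the reactant end of the path. At the saddle point the calculation finds C3-C6 measuring 2.49 Å at the transition state. The forecast of 2.15 Å for C3-C6 came out 0.34 Å too short. The third bond is the ester bond, and the same structure shows C7-O1 measuring 1.53 Å.

How far has each bond come? I need a convention: by bond order is meant the Wiberg bond order in the IAO basis, by charge the IAO charge, at B3LYP-D3(BJ)/def2-SVP. With that fixed, C3-C6 stands at 81% of its change in bond order at the transition state. For the other two, C6-O1 stands at 31% of its change in bond order, and C7-O1 stands at 33% of its change in bond order. Over all of them, the three forming and breaking bonds have made 49% of their change in bond order on average. On where the saddle point lies: the blind forecast that the transition state would be central holds: the saddle point is central.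

The energy remains. I fix the terms once: the level is ωB97M-V/def2-TZVP//B3LYP-D3(BJ)/def2-SVP in the gas phase and the energies are given in electronic energy, unless something else is named; a barrier is counted from the minimum at the reactant end of the path. The climb comes out as a barrier of 96.8 kcal/mol in electronic energy above the minimum at the reactant end of the path at ωB97M-V/def2-TZVP//B3LYP-D3(BJ)/def2-SVP in the gas phase. Set against that number, the blind forecast of 42.0 kcal/mol for the barrier in electronic energy above the minimum at the reactant end of the path at ωB97M-V/def2-TZVP//B3LYP-D3(BJ)/def2-SVP in the gas phase came out 54.8 kcal/mol too low.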